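Which bonds have to be made and which have to be lost between the labelled atoms of `[N-:8]=[N+:3]=[O:4].C=CC(=O)OC[CH:5]=[CH2:6]>>C=CC(=O)OC[C@@H:5]1[N:8]=[N:3][O:4][CH2:6]1`? As drawn, from left to right, this step is a 1,3-dipolar cycloaddition of nitrous oxide to an alkene. The new bonds are O4-C6 and N8-C5, one at each end of the nitrous oxide chain. No bond breaks outright as drawn: C6-C5 drops to a single bond, and O4-N3 drops to a single bond. The left side holds two molecules. Nitrous oxide is a chain of three atoms, with N3 bonded to both N8 and O4, drawn with a negative formal charge on N8 and a positive formal charge on N3. The other molecule is allyl acrylate, an ester with a carbon-carbon double bond on each side of its ester group. Its allyl part supplies the reacting pair: C6 is a methylene end bearing two hydrogens, and C5 bears one hydrogen and a methylene group that links it to the ester oxygen. The right side holds one molecule, with no formal charge drawn on any atom. Its five-membered ring runs from O4 through N3, N8 and C5 to C6, with a double bond between N3 and N8. C5 is a stereocentre in this molecule, drawn in one configuration.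

All energies are electronic energies in the gas phase; each reaction energy is taken between the separate, relaxed molecules of the two sides; both levels are run on one set of geometries, from B3LYP-D3(BJ)/def2-SVP. From B3LYP/def2-SVP to B3LYP-D3(BJ)/def2-SVP this step's reaction energy goes from -3.9 kcal/mol to -8.4 kcal/mol: the reaction energy shifts by -4.5 kcal/mol. Over 284 counted steps of this class, the shift has a median of -5.0 kcal/mol, eight of ten from -6.1 kcal/mol to -4.0 kcal/mol; this step is among those counted and lies inside that span. With a further step of this class in hand, take 5.0 kcal/mol off the value at B3LYP/def2-SVP, and the result estimates that step's reaction energy at B3LYP-D3(BJ)/def2-SVP; 1.1 kcal/mol is the margin, as far as that span reaches from the median; the margin is on the shift between the two levels alone, not on how accurate either level is. Applied to this step, the rule turns -3.9 kcal/mol into -8.9 kcal/mol (less 5.0 kcal/mol); the value computed at B3LYP-D3(BJ)/def2-SVP is -8.4 kcal/mol, 0.5 kcal/mol away, inside the margin; if the 5.0 kcal/mol is left out, the gap comes to 4.5 kcal/mol.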